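I start with the bonds, and I read them off the drawing: `c1c(C(F)(F)F)cc(C(F)(F)F)cc1NC(=O)Cc1c[c:8]c(N(C(c2cscn2)=O)C[CH:4]=[CH2:6])cn1>>c1c(C(N2C[CH:4][CH2:6][c:8]3c2cnc(CC(Nc2cc(cc(C(F)(F)F)c2)C(F)(F)F)=O)c3)=O)ncs1`. C6-C8 forms. C6-C4 turns into a single bond. Now the neighbours. C8 sits in the pyridine ring and is drawn with an open valence. Its ring neighbour carries the amide nitrogen. That nitrogen holds the allyl group, in which C6 is the terminal alkene carbon and C4 the inner one. The same nitrogen bears the thiazole carbonyl group. Further round the pyridine ring hangs a side chain, an amide whose aryl ring holds two trifluoromethyl groups. In the product, C4 is the carbon with the open valence, and C6 and C8 both belong to the new ring. The step is an attack of an aryl radical on an allyl group that closes a six-membered ring.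

I have two questions about the transition state. How close do C6 and C8 stand there? And how much has the alkene bond stretched? I take the alkene in the reactant as my reference, with C6-C4 of length 1.32 Å at the path's start. The transition state has a C6-C8 length of 2.33 Å in the transition state, alongside a C6-C4 distance of 1.34 Å in the transition structure. I compare that with the product, which has C6-C8 measuring 1.50 Å at the product end, alongside a C6-C4 distance of 1.49 Å at the end of the path.

Now the energy. How high is the climb, and where does the step stop? Here barriers count from the starting minimum, in gas-phase free energy (298 K, 1 atm, low modes treated after Grimme). A neural network potential named OrbMol v2 gave both energies and geometries. For this step I get a barrier of 4.0 kcal/mol. The balance of the step is a reaction energy that comes to -38.8 kcal/mol between the path's two minima. The barrier belongs to one starting conformer. The potential imitates ωB97M-V with def2-TZVPD.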